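`[BH3-:5][NH3+:3].C[C:8](C)=[N:7]c1ccc(C#N)cc1`

Look at the structures as drawn before anything else. In the first molecule, B5 carries H5 and two further hydrogens, and it is bonded to N3, which carries H3 and two further hydrogens. The drawing puts a formal negative charge on B5 and a formal positive charge on N3. In the second molecule, C8 bears two methyl groups and a double bond to N7, and N7 bears a phenyl ring with a cyano group in the para position.

Now write out the whole reaction: `[BH3-:5][NH3+:3].C[C:8](C)=[N:7]c1ccc(C#N)cc1>>[BH2:5][NH2:3].C[CH:8](C)[NH:7]c1ccc(C#N)cc1`.

The step drawn here, read from left to right, is a transfer of two hydrogens from an amine borane to an imine.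

What has to change? Compare the two sides atom by atom. H5 leaves boron and ends on C8, and H3 leaves N3 and ends on N7. So two bonds form, H3-N7 and H5-C8, and two break, H3-N3 and B5-H5. C8-N7 drops to a single bond.

The saddle point and the minima on both sides were optimised at B3LYP-D3(BJ)/def2-SVP, and every other level you meet today is a single point on those structures. That leaves two open questions. How high is the barrier at the level of the geometry? And how far does the number differ at the other levels?

A word on bookkeeping: energies are given in electronic energy at B3LYP-D3(BJ)/def2-SVP in the gas phase, unless something else is named, and a barrier is counted from the separated molecules. So where does the saddle point lie? The calculation finds a barrier in electronic energy above the separated molecules at B3LYP-D3(BJ)/def2-SVP in the gas phase that comes to 6.2 kcal/mol. What does the next level make of this saddle point? It yields a barrier in electronic energy above the separated molecules at M06-2X/def2-TZVP//B3LYP-D3(BJ)/def2-SVP in the gas phase that comes to 12.6 kcal/mol. And the third? That one supplies a barrier in electronic energy above the separated molecules at PBE0-D3(BJ)/def2-TZVP//B3LYP-D3(BJ)/def2-SVP in the gas phase that comes to 8.1 kcal/mol.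

Now turn to the two sides themselves. What separates the left side from the right? The level of the geometry gives a reaction energy in electronic energy between the separate, relaxed molecules of the two sides at B3LYP-D3(BJ)/def2-SVP in the gas phase that comes to -30.5 kcal/mol. The next level brings a reaction energy in electronic energy between the separate, relaxed molecules of the two sides at M06-2X/def2-TZVP//B3LYP-D3(BJ)/def2-SVP in the gas phase that comes to -31.2 kcal/mol. The third brings a reaction energy in electronic energy between the separate, relaxed molecules of the two sides at PBE0-D3(BJ)/def2-TZVP//B3LYP-D3(BJ)/def2-SVP in the gas phase that comes to -29.2 kcal/mol.

Back to the barrier, then, and to the second question. How large is each shift away from the level of the geometry? Take the levels in the same order. In electronic energy in the gas phase, the change from B3LYP-D3(BJ)/def2-SVP to M06-2X/def2-TZVP//B3LYP-D3(BJ)/def2-SVP raises the barrier, counted from the separated molecules, by 6.4 kcal/mol. As for the remaining level, in electronic energy in the gas phase, the change from B3LYP-D3(BJ)/def2-SVP to PBE0-D3(BJ)/def2-TZVP//B3LYP-D3(BJ)/def2-SVP raises the barrier, counted from the separated molecules, by 1.9 kcal/mol.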